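`C[Si](C)(C)[C:5]([S:8][CH2:6][CH:7]=[CH2:2])=[CH2:1]>>C[Si](C)(C)[C:5](=[S:8])[CH2:1][CH2:2][CH:7]=[CH2:6]`

On the way to the transition state, does the charge of the sulfur atom between the allyl group and the silyl-bearing vinyl carbon change more than that of any carbon in the reacting chain?

As drawn, the reactant is an allyl vinyl sulfide whose vinyl carbon also bears a trimethylsilyl group, and the product is a thioketone with a butenyl chain on one side and the silyl group on the other. C1-C2 forms and S8-C6 breaks. The reacting atoms form a ring of six atoms at the transition state, in a boat shape.

The IAO charges on the labelled atoms, at B3LYP-D3(BJ)/def2-SVP, in e, each at the reactant end of the path, at the transition state and at the product end: C1 -0.31, -0.25, -0.24; C5 -0.37, -0.35, -0.28; S8 0.14, -0.07, -0.06; C6 -0.32, -0.24, -0.30; C7 -0.12, -0.13, -0.13; C2 -0.29, -0.24, -0.23. In the calculation, among the labelled atoms S8 has become more negative by 0.21 e on the way to the transition state, more than any other. S8 is the sulfur atom of the drawing, singly bonded to the allylic methylene group and to the silyl-bearing carbon in the reactant, and doubly bonded to that carbon alone in the product. Most of the shift in charge on the labelled atoms is done by the transition state.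

Again reactant end, transition state, product end of the path: the Wiberg orders (IAO basis, at B3LYP-D3(BJ)/def2-SVP) of the bonds that change: C1-C2 0.00, 0.41, 0.99; S8-C6 0.97, 0.38, 0.01; C5-S8 1.08, 1.41, 1.87; C6-C7 1.04, 1.51, 1.97; C1-C5 1.88, 1.48, 1.04; C7-C2 1.96, 1.43, 1.03. S8-C6 is the sulfur-carbon bond to the allylic methylene group, and C1-C2 joins the two terminal methylene carbons of the vinyl and allyl groups; among the bonds that form or break the one furthest along at the transition state is S8-C6, which breaks, at 61% of its change in bond order; the one least far along is C1-C2, which forms, at 41%. A synchronicity of 1 would mean that the bonds that form or break (C1-C2 and S8-C6) have all gone through the same share of their change in bond order at the transition state; it is 0.81, and the bonds that only change their order are not counted in it. Reactant end of the path, transition state, product end: in that order, the sum of the Wiberg orders of the changing bonds that end at one atom: S8 (S8-C6 and C5-S8): 2.05, 1.79, 1.88, the transition state's neither the lowest nor the highest of the three by as much as 0.10.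

For the passage of the allyl group from sulfur to the vinyl terminus, the calculation finds a barrier in electronic energy above the reactant at its lowest located minimum at ωB97M-V/def2-TZVP//B3LYP-D3(BJ)/def2-SVP in the gas phase that comes to 32.9 kcal/mol.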